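Student: How high is the barrier for adding dihydrogen to this allenyl ether, and what does the saddle point look like next to what one can guess from the drawings alone?

Tutor: Let us begin with what the forecaster could see, and what not. It had the two reactants, `C=[C:8]=[CH:5]O[C:2](N)=[CH2:9]` and `[H][H]`, and the single product, `C=[CH:8][CH:5]1O[C:2]1(N)[CH3:9]`. It also had the list of bonds that change, the method and the medium. It saw no energy, no length and no bond order from the calculation.

Read the drawings yourself before we go on. In the reactant, C5 and C2 both hang on the ether oxygen. C5 carries a double bond to C8, and C8 carries a further double bond to a methylene end. C2 carries the amino group and a double bond to C9. In the product, C2-C5 forms, so a ring of three atoms closes with the oxygen. C8-Ha forms and C9-Hb forms, while Ha-Hb breaks. C5-C8 drops to a single bond, and C2-C9 drops to a single bond. The atoms Ha, Hb, C9, C2, C5 and C8 make up a ring of six at the saddle point.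

Now the reasoning from the structures alone. The forecaster pictured the step as one addition of dihydrogen over the four carbons, with all bonds changing in a single event. The forecaster reasoned that the two double bonds are joined only through the oxygen, so that they should help each other weakly. It thought that the neighbouring groups would help the end carbons take up hydrogen, but that they would do nothing much for the cleavage of the strong bond between the two hydrogens. The forecaster argued that closing a three-membered ring would add to the cost. The forecaster concluded that the barrier should stand well above that of an ordinary cycloaddition. On the energy balance, the forecaster judged that the product should be moderately more stable than the reactants. From a high barrier and such a balance, the forecaster inferred that the transition state would be central. It expected the bond between the hydrogens to be clearly stretched there, and it expected the new bond from C8 to Ha to be long.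

Next comes what the calculation gives, and whose numbers they are.

The energies are electronic energies at B3LYP-D3/TZVP in the gas phase, each side as the set optimised it, each molecule on its own: the energies and the saddle point come from the RGD1 data set, which assigned the saddle point to this reaction with a trained classifier and reports no path followed from it at a DFT level. Ours are the bond orders (Wiberg, IAO basis) and the IAO charges, at B3LYP-D3(BJ)/def2-SVP on the set's geometries.

Look at the geometry of the six-atom ring. The saddle point shows C9-Hb at 1.52 Å and C8-Ha at 1.51 Å and C2-C5 at 2.07 Å and Ha-Hb at 0.94 Å at the transition state. For the two new bonds to hydrogen, the bond order of C9-Hb at the transition state, 0.37, and that of C8-Ha, 0.35, are about the same. The bond between the hydrogens keeps an Ha-Hb bond order of 0.51 at the transition state, and the ring-closing contact has a C2-C5 bond order of 0.26. On the shares of change: Ha-Hb stands at 49% of its change in bond order, and C2-C5 stands at 27% of its change in bond order. Over the whole set, on average the four forming and breaking bonds stand at 38% of their change in bond order. The two former double bonds appear with a C5-C8 bond order of 1.53 and a C2-C9 bond order of 1.42. The charges at the amino-bearing end show C2 with a charge of 0.33 e and C9 with a charge of -0.42 e.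

Now the energies. The calculation gives a 46.7 kcal/mol barrier above the separate reactants. For the balance between the two sides it gives a -42.7 kcal/mol reaction energy. For the way back it gives a reverse barrier above the product that comes to 89.4 kcal/mol.

That leaves the verdicts, item by item. On the height of the climb: the blind forecast of 52.0 kcal/mol for the barrier lies 5.3 kcal/mol over the calculated value. On the bond from C8 to its new hydrogen: the blind forecast of 1.48 Å for C8-Ha at the transition state is 0.03 Å shorter than the calculated value and counts as a hit. On the bond within dihydrogen: the forecast of 1.08 Å for Ha-Hb is 0.14 Å longer than the calculated value and counts as a hit. On the position of the saddle point: the blind forecast that the transition state would be central does not hold: this is an early transition state.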